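Start with the ring of atoms in which the bonds change: at the saddle point of `C[Si](C)(C)O[C:1]([CH:4]=[CH2:2])=[CH2:7].FC(F)[CH:9]=[O:3]>>C[Si](C)(C)O[C:1]1=[CH:4][CH2:2][O:3][C@@H:9](C(F)F)[CH2:7]1`, the reacting atoms C7, C1, C4, C2, O3 and C9 form a ring of six atoms. As drawn, from left to right, this step is a hetero-Diels-Alder reaction of a diene with a heterodienophile.

What can you read off the drawing? In `[CH2:2]=[CH:4][C:1](=[CH2:7])O[Si](C)(C)C`, C1 carries the trimethylsilyloxy group and has two carbon neighbours: C7, a methylene end double-bonded to C1, and C4, which is double-bonded to the methylene end C2. In `[O:3]=[CH:9]C(F)F`, C9 is the aldehyde carbon, double-bonded to O3 and bearing the difluoromethyl group. Which bonds must form? Two of them, C7-C9 and C2-O3. And what happens to the bonds between them? C9-O3 drops to a single bond, C7-C1 drops to a single bond, C4-C2 drops to a single bond, and C1-C4 rises to a double bond. You end up with `C[Si](C)(C)O[C:1]1=[CH:4][CH2:2][O:3][C@@H:9](C(F)F)[CH2:7]1`, whose six-membered ring holds O3 and whose C1 still carries the trimethylsilyloxy group.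

Where do the structures come from? The saddle point and the minima on both sides were optimised at B3LYP-D3(BJ)/def2-SVP in the gas phase, and the shape at the saddle point is exo. Every other level you meet today is a single point on those structures. Now ask yourselves two things. How high is the barrier, and how far does that number differ from level to level? And what becomes of the reaction energy?

Let us turn to the energies. What follows is electronic energy at B3LYP-D3(BJ)/def2-SVP in the gas phase, with each barrier counted from the separated molecules, wherever nothing else is named. For the geometry's own level, the calculation gives a barrier that comes to 7.4 kcal/mol in electronic energy above the separated molecules at B3LYP-D3(BJ)/def2-SVP in the gas phase. Across the whole step it has a reaction energy that comes to -34.7 kcal/mol in electronic energy between the separate, relaxed molecules of the two sides at B3LYP-D3(BJ)/def2-SVP in the gas phase.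

Four levels remain, and we take them in pairs by name, one basis set after the other. What does the first single point say? It brings a barrier that comes to 12.2 kcal/mol in electronic energy above the separated molecules at M06-2X/6-311+G(d,p)//B3LYP-D3(BJ)/def2-SVP in the gas phase, and beside it stands a reaction energy that comes to -34.4 kcal/mol in electronic energy between the separate, relaxed molecules of the two sides at M06-2X/6-311+G(d,p)//B3LYP-D3(BJ)/def2-SVP in the gas phase. And the shift? With B3LYP-D3(BJ)/def2-SVP as the reference, M06-2X/6-311+G(d,p)//B3LYP-D3(BJ)/def2-SVP gives a barrier, counted from the separated molecules, that is 4.8 kcal/mol higher, in electronic energy in the gas phase.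

Keep the name and change the basis set. Now you have a barrier that comes to 14.4 kcal/mol in electronic energy above the separated molecules at M06-2X/def2-TZVP//B3LYP-D3(BJ)/def2-SVP in the gas phase, together with a reaction energy that comes to -33.5 kcal/mol in electronic energy between the separate, relaxed molecules of the two sides at M06-2X/def2-TZVP//B3LYP-D3(BJ)/def2-SVP in the gas phase. With B3LYP-D3(BJ)/def2-SVP as the reference, M06-2X/def2-TZVP//B3LYP-D3(BJ)/def2-SVP gives a barrier, counted from the separated molecules, that is 7.0 kcal/mol higher, in electronic energy in the gas phase.

What about the second pair? Its first member yields a barrier that comes to 9.9 kcal/mol in electronic energy above the separated molecules at ωB97X-D/def2-SVP//B3LYP-D3(BJ)/def2-SVP in the gas phase, alongside a reaction energy that comes to -39.8 kcal/mol in electronic energy between the separate, relaxed molecules of the two sides at ωB97X-D/def2-SVP//B3LYP-D3(BJ)/def2-SVP in the gas phase. With B3LYP-D3(BJ)/def2-SVP as the reference, ωB97X-D/def2-SVP//B3LYP-D3(BJ)/def2-SVP gives a barrier, counted from the separated molecules, that is 2.5 kcal/mol higher, in electronic energy in the gas phase.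

The last single point carries a barrier that comes to 14.3 kcal/mol in electronic energy above the separated molecules at ωB97X-D/def2-TZVP//B3LYP-D3(BJ)/def2-SVP in the gas phase, and with it comes a reaction energy that comes to -31.2 kcal/mol in electronic energy between the separate, relaxed molecules of the two sides at ωB97X-D/def2-TZVP//B3LYP-D3(BJ)/def2-SVP in the gas phase. With B3LYP-D3(BJ)/def2-SVP as the reference, ωB97X-D/def2-TZVP//B3LYP-D3(BJ)/def2-SVP gives a barrier, counted from the separated molecules, that is 6.9 kcal/mol higher, in electronic energy in the gas phase.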